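In `CC(C)(C1CCC1)[S@H+:2][SiH2-:4]>>CC(C)(C1CCC1)[S:2][SiH3:4]` two bonds are at stake: S2-H2 breaks and Si4-H2 forms. As drawn, from left to right, this step is a shift of a hydrogen from sulfur to silicon in the Lewis adduct of a silylene with a single thiol molecule, the second half of the insertion into the S-H bond, computed in the gas phase.

What do the drawn structures settle? On the left, S2 carries a formal plus charge and has three neighbours: H2, Si4 and a carbon that bears two methyl groups and a ring. Si4 carries a formal minus charge and two hydrogens of its own. On the right both formal charges are gone, S2 has two neighbours and Si4 holds three hydrogens, the former H2 among them. S2 and Si4 are joined on both sides, so H2 travels between two atoms that are already bonded to each other. The carbon skeleton, with its four-membered ring, is drawn alike on both sides.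

How high is the saddle point that H2 has to pass? Here the reasoning needs an energy. Unless something else is named, an energy here is an electronic energy at ωB97M-V/def2-TZVP on geometries from B3LYP-D3(BJ)/def2-SVP in the gas phase and a barrier is counted from the reactant at its lowest located minimum. The calculation finds a 21.9 kcal/mol barrier above the reactant at its lowest located minimum, in electronic energy at ωB97M-V/def2-TZVP//B3LYP-D3(BJ)/def2-SVP in the gas phase for the passage of H2 from S2 to Si4.

What happens to that number when the structures stay as they are and only the level applied to them changes? Keeping the structures of the saddle point and of the minima on both sides as B3LYP-D3(BJ)/def2-SVP gave them, the barrier in electronic energy above the reactant at its lowest located minimum in the gas phase is 18.1 kcal/mol at B3LYP-D3(BJ)/def2-SVP, 20.1 kcal/mol at M06-2X/6-311+G(d,p), 21.7 kcal/mol at M06-2X/6-31G(d), 20.8 kcal/mol at M06-2X/def2-TZVP and 21.9 kcal/mol at ωB97M-V/def2-TZVP.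

How far does each of three of these entries stand from the level that supplied the geometries? For the first, set against B3LYP-D3(BJ)/def2-SVP, M06-2X/6-311+G(d,p)//B3LYP-D3(BJ)/def2-SVP raises the barrier, counted from the reactant at its lowest located minimum, by 2.0 kcal/mol; both barriers are in electronic energy in the gas phase. For the second, set against B3LYP-D3(BJ)/def2-SVP, M06-2X/6-31G(d)//B3LYP-D3(BJ)/def2-SVP raises the barrier, counted from the reactant at its lowest located minimum, by 3.6 kcal/mol; both barriers are in electronic energy in the gas phase. For the third, set against B3LYP-D3(BJ)/def2-SVP, M06-2X/def2-TZVP//B3LYP-D3(BJ)/def2-SVP raises the barrier, counted from the reactant at its lowest located minimum, by 2.7 kcal/mol; both barriers are in electronic energy in the gas phase.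

Where does the step end, once the former H2 sits on Si4? The path ends with a reaction energy that comes to -42.0 kcal/mol between the minima at the two ends of the path, in electronic energy at B3LYP-D3(BJ)/def2-SVP in the gas phase. The same two minima show a reaction energy that comes to -43.7 kcal/mol between the minima at the two ends of the path, in electronic energy at ωB97M-V/def2-TZVP//B3LYP-D3(BJ)/def2-SVP in the gas phase.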